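The question is how the reaction `COC(=O)[CH:7]=[N+:1]=[N-:3].CC(C)(C)C[C:5]#[CH:4]>>COC(=O)[C@H:7]1[N:1]=[N:3][C:5](CC(C)(C)C)=[CH:4]1` runs along its path from the two reactants to the ring, where its transition state lies and how high its barrier stands.

Two new bonds have to be made, C7-C4 and N3-C5, and no connection between atoms is broken. C7-N1 drops to a single bond, and C4-C5 drops to a double bond. On the left of the arrow stand two separate molecules. In the diazo compound, C7 carries one hydrogen and the ester group and is bonded to N1, which carries a formal positive charge; N1 in turn is bonded to N3, the end of the chain, which carries a formal negative charge. In the alkyne, C4 is the terminal carbon of the triple bond and carries one hydrogen, while C5 carries a methylene group that bears a tert-butyl group. On the right stands one molecule with a five-membered ring and no formal charges. Going round that ring, C7 is bonded to N1, N1 to N3, N3 to C5, C5 to C4 and C4 back to C7. C7 keeps its hydrogen and its ester group and has become a stereocentre, C4 keeps its hydrogen, and C5 keeps its side chain. The diazo chain brings three of the ring atoms and the alkyne brings two.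

As drawn, from left to right, this step is a 1,3-dipolar cycloaddition of a diazo compound to an alkyne.

For the path itself, the level is B3LYP-D3(BJ)/def2-SVP in the gas phase, the energies are given in electronic energy and a barrier is counted from the complex of the two partners, unless something else is named. Bond orders are Wiberg bond orders in the IAO basis and charges are IAO charges.

The atoms to watch along the path are C7 with C4 and N3 with C5. Once 2% of the stretch of the path in which the bonds change lies behind, the electronic energy at B3LYP-D3(BJ)/def2-SVP in the gas phase has come to 14.1 kcal/mol above the complex of the two partners; C7-C4 measures 2.56 Å (bond order 0.06), N3-C5 measures 2.58 Å (0.05).

Where does the transition state lie? The transition state comes at 32% of the stretch of the path in which the bonds change.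

How high is that transition state? The calculation gives a barrier of 22.6 kcal/mol at B3LYP-D3(BJ)/def2-SVP in the gas phase, in electronic energy, above the complex of the two partners. Right beside it stands a barrier of 24.4 kcal/mol at ωB97M-V/def2-TZVP//B3LYP-D3(BJ)/def2-SVP in the gas phase, in electronic energy, above the complex of the two partners.

How far have the two forming bonds come at the transition state? At the transition state the two forming bonds stand, on average, at 29% of their change in bond order; under 40% counts as early and over 60% as late, so it is early; the per cent of the stretch measures something else, the place on the way. The path runs in one stage.

Then the same atom pairs, C7 with C4 and N3 with C5, come up again. Once 49% of the stretch of the path in which the bonds change lies behind, the electronic energy at B3LYP-D3(BJ)/def2-SVP in the gas phase has come to 17.4 kcal/mol above the complex of the two partners; C7-C4 measures 1.98 Å (bond order 0.59), N3-C5 measures 2.13 Å (0.49).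

At 49% of that stretch the path is not yet at its end: the energy there lies 53.6 kcal/mol above the minimum at the product end of the path. The step as a whole has a -36.2 kcal/mol reaction energy at B3LYP-D3(BJ)/def2-SVP in the gas phase, in electronic energy, between the minima at the two ends of the path.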